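Question: for the loss of `O=C=O` from `C[C@H]1CNC(=O)O1`, how does the computed barrier depend on the level at which the energy is evaluated?

Answer. Start with the drawn structure, `C[C@H:4]1C[NH:6][C:7](=O)[O:9]1`. It is a ring of five atoms. C4 is a stereocentre that carries a methyl group, the ring oxygen O9 and a methylene group, and that methylene group links C4 to N6. N6 bears one hydrogen and is bonded to the carbonyl carbon C7, which in turn holds O9 and an oxygen outside the ring. The products are `C[C@H:4]1C[NH:6]1` and `O=[C:7]=[O:9]`. To get there, C4-O9 breaks and N6-C7 breaks, while C4-N6 forms and closes a ring of three atoms. C7-O9, drawn single in the starting ring, rises to a double bond in the departing molecule.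

At the saddle point the reacting atoms C4, N6, C7 and O9 form a ring of four atoms. The saddle point and the minima on both sides of it were optimised at B3LYP-D3(BJ)/def2-SVP in the gas phase; each further level enters as a single point on those geometries.

Two things are open. What does going to each further level do to the barrier? How high is the barrier at each level?

As a convention, energies are given in electronic energy at B3LYP-D3(BJ)/def2-SVP in the gas phase, unless something else is named, and a barrier is counted from the minimum at the reactant end of the path.

The shifts are taken up ahead of the barriers. For the M06-2X energies, in electronic energy in the gas phase, the change from B3LYP-D3(BJ)/def2-SVP to M06-2X/def2-TZVP//B3LYP-D3(BJ)/def2-SVP raises the barrier, counted from the minimum at the reactant end of the path, by 4.6 kcal/mol. For the ωB97M-V energies, in electronic energy in the gas phase, the change from B3LYP-D3(BJ)/def2-SVP to ωB97M-V/def2-TZVP//B3LYP-D3(BJ)/def2-SVP raises the barrier, counted from the minimum at the reactant end of the path, by 3.3 kcal/mol.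

Now the barriers themselves, in the same order of levels: with the saddle point and the minima on both sides kept as optimised at B3LYP-D3(BJ)/def2-SVP, the barrier in electronic energy above the minimum at the reactant end of the path in the gas phase comes to 72.2 kcal/mol at B3LYP-D3(BJ)/def2-SVP, 76.8 kcal/mol at M06-2X/def2-TZVP and 75.5 kcal/mol at ωB97M-V/def2-TZVP.

The remaining quantity is the energy between the two ends of the path. The geometry's own level yields a reaction energy of 21.0 kcal/mol in electronic energy between the minima at the two ends of the path at B3LYP-D3(BJ)/def2-SVP in the gas phase. Next comes a reaction energy of 18.1 kcal/mol in electronic energy between the minima at the two ends of the path at M06-2X/def2-TZVP//B3LYP-D3(BJ)/def2-SVP in the gas phase. The calculation closes with a reaction energy of 19.5 kcal/mol in electronic energy between the minima at the two ends of the path at ωB97M-V/def2-TZVP//B3LYP-D3(BJ)/def2-SVP in the gas phase.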